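Eyes on the board, please: `COC(=O)c1ccc(/[CH:6]=[CH:9]/[CH2:3][B:7](F)F)cc1>>COC(=O)c1ccc([C@@H:6]([CH:9]=[CH2:3])[B:7](F)F)cc1`. What came to mind on seeing these structures? The forecaster thought of the empty p orbital on boron. The forecaster pictured B7 bridging C3 and C6 in one compact cycle, with the allyl fragment delocalized.

Now read the drawing with me. In the reactant B7 carries two fluorines and sits on the methylene carbon C3. C3 is joined to C9, and a double bond joins C9 to C6, which stands on the ring that bears the ester group in the para position. In the product B7 sits on C6, and the double bond joins C9 and C3. So B7-C6 forms, B7-C3 breaks, C3-C9 rises to a double bond and C9-C6 drops to a single bond. As drawn, from left to right, this step is a 1,3-borotropic shift of an allylboron compound.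

How high should that climb be? The forecaster reasoned that the two fluorines donate lone-pair density into the empty orbital. That donation should dampen the Lewis acidity behind the shift and push the barrier up. The forecaster argued that the conjugation between alkene and ring would be lost in the product, so the forward direction should be uphill. The forecaster concluded that this uphill lean would add to the intrinsic barrier of the cyclic shift.

And the two bonds to boron? The forecaster expected both to be stretched beyond a normal single bond between boron and carbon. The forecaster judged that the aryl-bearing C6 would hold boron slightly farther off than the bare methylene C3, so the forming bond should be the longer one. The forecaster concluded that the transition state would be central, given a near-symmetric cycle tempered by the uphill lean.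

Now to the calculation, and energy comes next. What follows is electronic energy at B3LYP-D3(BJ)/def2-TZVP on geometries from B3LYP-D3(BJ)/def2-SVP in the gas phase wherever nothing else is named, with each barrier counted from the reactant at its lowest located minimum. The calculation sets the step at a 7.0 kcal/mol reaction energy in electronic energy between the separate, relaxed molecules of the two sides at B3LYP-D3(BJ)/def2-TZVP//B3LYP-D3(BJ)/def2-SVP in the gas phase. How high is the saddle point? The path has to cross a barrier of 35.7 kcal/mol in electronic energy above the reactant at its lowest located minimum at B3LYP-D3(BJ)/def2-TZVP//B3LYP-D3(BJ)/def2-SVP in the gas phase. The blind forecast of 24.0 kcal/mol for the barrier in electronic energy above the reactant at its lowest located minimum at B3LYP-D3(BJ)/def2-TZVP//B3LYP-D3(BJ)/def2-SVP in the gas phase was 11.7 kcal/mol too low.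

Next, the saddle point itself. It has a single imaginary frequency of 489i cm-1, and the path has a single stage. Take the breaking bond. You start from B7-C3 measuring 1.57 Å at the reactant end of the path, and the optimised structure has B7-C3 measuring 1.87 Å at the transition state. The forecast of 2.18 Å for B7-C3 was 0.31 Å too long. Turn to the forming bond. The path ends with B7-C6 measuring 1.58 Å at the product end of the path, and the saddle point has B7-C6 measuring 1.82 Å at the transition state. The forecast of 2.24 Å for B7-C6 was 0.42 Å too long. Set the two side by side. B7-C3 at the transition state, 1.87 Å, is longer than B7-C6, 1.82 Å. What does the motion over the saddle look like? B7-C6 makes up 44% of the stretching of the two forming and breaking bonds in the imaginary mode, and B7-C3 makes up 56% of the stretching of the two forming and breaking bonds in the imaginary mode.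

What do the atoms carry along the way? By bond order is meant the Wiberg bond order in the IAO basis, by charge the IAO charge, at B3LYP-D3(BJ)/def2-SVP. Boron has a charge of 0.74 e on B7 at the reactant end of the path and a charge of 0.67 e on B7 at the transition state. On C3 you find a charge of -0.44 e on C3 at the reactant end of the path and a charge of -0.35 e on C3 at the transition state. On C6 you find a charge of -0.15 e on C6 at the reactant end of the path and a charge of -0.22 e on C6 at the transition state.

How far have the bonds come? The saddle point shows a bond order of 0.52 for B7-C6 and a bond order of 0.49 for B7-C3. Along the allyl chain it shows a bond order of 1.32 for C3-C9 and a bond order of 1.21 for C9-C6. B7-C6 stands at 56% of its change in bond order, and B7-C3 stands at 50% of its change in bond order. The calculation reports a synchronicity of 0.95 at the transition state. The two forming and breaking bonds have made 53% of their change in bond order on average at the transition state. That brings you to the look of the transition state. The blind forecast that the transition state would be central holds: the transition state is central.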